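Every bond stays in place on both sides of the step, and start and end carry the same drawing. In each the step is a biaryl-type turn through the plane. We put our molecules up one at a time, and every figure on the board comes from the same kind of calculation. The origin of both energies and geometries is OrbMol v2, which is a neural network potential.

Here is molecule A, `[NH:3]([c:2]1[c:5](-[c:1]2[o:6]c3c([c:7]2Cl)cc(cc3)Cn2c(c(nc2CC)C2CC2)C(N)=O)[cH:4]ccc1)S(=O)(=O)C(F)(F)F`. The bond C5-C1 joins a benzene ring at C5 to the furan ring of a benzofuran at C1. The nitrogen on C2 carries a trifluoromethanesulfonyl group, and a methylene links the benzene half of the benzofuran to an imidazole with ethyl, cyclopropyl and carboxamide groups. Of the four atoms beside the axis of molecule A, C2 bears a nitrogen substituent, C4 bears a hydrogen, C7 bears a chlorine and O6 is bare. In the flat form of molecule A C2 lines up with O6, and C4 with C7. The angle between the two ring planes of molecule A moves from about 45° through 5° at the saddle point to about 45°. On the edge where C2 of molecule A faces O6, the closest contact at the saddle point is H3···O6 at 2.00 Å.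

Next we draw molecule B, `[n:12]1c2sccn2[c:9]([c:15]1-[c:13]1[c:11](nc2c([cH:14]1)cccc2)Cl)[NH:10]C(C)(C)C`. The bond C15-C13 joins the imidazole ring of a fused imidazothiazole at C15 to the pyridine ring of a quinoline at C13, and the nitrogen on C9 carries a tert-butyl group. Of the four atoms beside the axis of molecule B, N12 is bare, C9 bears a nitrogen substituent, C14 bears a hydrogen and C11 bears a chlorine. At the transition state C9 of molecule B faces C14 and N12 faces C11. At the saddle point the angle between the two ring planes of molecule B comes to 11°; it is about 50° in the first minimum and about 60° in the second minimum. On the edge where C9 of molecule B faces C14, the closest contact at the transition state is N10···H14 at 2.25 Å.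

Then comes molecule C, `[cH:21]1[c:20]([c:16](cc(Cl)c1)Cl)-[n:17]1[c:18]([C@@H]([C@H]([C@H](C)O)O)[OH:19])c(C(OCC)=O)n[n:22]1`. The bond N17-C20 joins a triazole ring to a dichlorobenzene ring. A carbon chain with hydroxyl groups hangs from C18, with O19 on its first carbon, and the neighbouring triazole carbon carries an ethyl ester. Of the four atoms beside the axis of molecule C, N22 is bare, C18 bears a branched alkyl carbon, C21 bears a hydrogen and C16 bears a chlorine. In the flat form of molecule C C18 lines up with C21, and N22 with C16. The angle between the two ring planes of molecule C reads 2° in the transition state, against about 75° in the first minimum and about 85° in the second minimum. At the saddle point, where C18 of molecule C meets C21, O19···H21 is down to 1.95 Å.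

The potential approximates ωB97M-V with def2-TZVPD. How do the barriers of these molecules rank? Gas-phase electronic energy is meant, counted from the starting form. We write down a 3.9 kcal/mol barrier for molecule A. A single starting conformer stands behind each barrier. The end of molecule A lies 2.2 kcal/mol above the start. The board then gains a saddle point 10.5 kcal/mol above the start for molecule B. The step of molecule B ends 3.5 kcal/mol above its start. The final line holds a saddle point 16.7 kcal/mol above the start for molecule C. End minus start of molecule C is 0.9 kcal/mol, too little to call one the lower. One saddle point was located for each molecule, and others may exist. We now line the barriers up on the board. From the lowest barrier to the highest the order is molecule A, molecule B, molecule C. One last look goes to the drawings themselves. The molecules differ in more than the groups next to the axis.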